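Question: for the boat-shaped rearrangement `COC[C:5]([CH2:7][CH2:8][CH:1]=[CH2:3])=[CH2:4]>>COC[C:5](=[CH2:7])[CH2:4][CH2:3][CH:1]=[CH2:8]`, how does the path run, where does its transition state lie, and how high is the barrier?

Start with what the drawn structures show. The reactant `C=CCCC(=C)COC` is a chain of six reacting carbons, C3, C1, C8, C7, C5 and C4. C5 bears the methoxymethyl group, and the ether oxygen is separated from C5 by one methylene carbon. C1 carries only hydrogen besides its two neighbours in the chain. C3 and C4 are the two terminal methylene ends, while C8 and C7 are the two saturated carbons in the middle of the chain. The new bond C3-C4 forms. The bond C8-C7 breaks. C1-C8 rises to a double bond, and so does C7-C5. C3-C1 drops to a single bond, and C5-C4 does likewise. C5 is part of a double bond on both sides of the arrow, and the product `C=CCCC(=C)COC` is the same compound as the reactant. At the transition state the reacting atoms form a ring of six atoms in the boat shape.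

What would one expect from this alone? The forecaster reasoned that six carbons pass their electrons round a closed array and that no charge would have to build up anywhere. It reasoned that equal compounds at both ends should mean equal energies at both ends. For such a case the forecaster expected a transition state in the middle of the path. It thought that the breaking bond would be stretched about as much as the forming bond is compressed, so that the two bonds would change together. The forecaster pictured one smooth passage over one saddle point. On the height, the forecaster argued that the boat should set the two three-carbon parts eclipsed over one another, which it thought would push the saddle point above the chair alternative. It judged that the substituent on C5 would help only mildly and that the more distant oxygen should count for little. The forecaster therefore expected a barrier of the size usual for boat-shaped shifts of this kind.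

Now along the path. Two conventions come in here: bond orders are Wiberg bond orders in the IAO basis, and what follows is electronic energy at B3LYP-D3(BJ)/def2-SVP in the gas phase wherever nothing else is named, with each barrier counted from the minimum at the reactant end of the path. On the way up the thing to look at is the pair of distances C3-C4 and C8-C7: at 26% of the stretch of the path in which the bonds change the electronic energy at B3LYP-D3(BJ)/def2-SVP in the gas phase is 29.6 kcal/mol above the minimum at the reactant end of the path, with C3-C4 at 2.42 Å (bond order 0.14), C8-C7 at 1.89 Å (0.77). Where is the top? The transition state comes at 51% of the stretch of the path in which the bonds change. Regarding its position, the blind forecast that the transition state would be central holds: judged by how far the bond changes have come, the transition state is central. The climb amounts to a barrier in electronic energy above the minimum at the reactant end of the path at B3LYP-D3(BJ)/def2-SVP in the gas phase that comes to 38.3 kcal/mol, and beside it stands a barrier in electronic energy above the minimum at the reactant end of the path at ωB97M-V/def2-TZVP//B3LYP-D3(BJ)/def2-SVP in the gas phase that comes to 44.2 kcal/mol. The blind forecast of 40.0 kcal/mol for the barrier in electronic energy above the minimum at the reactant end of the path at B3LYP-D3(BJ)/def2-SVP in the gas phase was 1.7 kcal/mol too high, which counts as a hit. Beyond the top the same two distances are worth a second look near the product end: at 95% of the stretch of the path in which the bonds change the electronic energy at B3LYP-D3(BJ)/def2-SVP in the gas phase is 18.2 kcal/mol above the minimum at the reactant end of the path, with C3-C4 at 1.66 Å (bond order 0.91), C8-C7 at 2.59 Å (0.05). As to the course of the path as a whole, the blind forecast that the path would run in one stage holds: the path runs in one stage. How do the two bonds stand to each other in time? C8-C7 is half changed at 47% of the stretch of the path in which the bonds change, and C3-C4 is half changed at 54% of that stretch. Turning to the sequence: the blind forecast that the two bonds would change together along the path has the numbers leaning against it: they put the breaking of C8-C7 ahead of the forming of C3-C4, though not by enough on every measure for a firm call.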